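Start with what sits on the reacting atoms in the drawing: `C[C@:4]1(c2ccccc2Cl)[CH2:6][C:5](=O)[O:3]1>>C[C:4](c1ccccc1Cl)=[CH2:6].O=[C:5]=[O:3]`. As drawn, from left to right, this step is a loss of carbon dioxide from a beta-lactone ([2+2] cycloreversion to an alkene).

The left side is one molecule, `C[C@:4]1(c2ccccc2Cl)[CH2:6][C:5](=O)[O:3]1`, built around a four-membered ring of C4, C6, C5 and O3. C4 is the ring carbon with the substituents. It carries a methyl group and a benzene ring, and the benzene ring has a chlorine on the carbon next to the one joined to C4. With O3 and C6 as its other two neighbours, C4 has four different groups on it and is drawn as a stereocentre. C6 is a plain methylene, with two hydrogens and nothing else on it, linking C4 to C5. C5 is the carbonyl carbon, bearing the oxygen outside the ring. O3 is the ring oxygen, joined to C4 on one side and C5 on the other, which makes the ring a cyclic ester.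

All four ring bonds change. Two of them break, C6-C5 and C4-O3, and the ring comes apart into two molecules. C6-C4 rises to a double bond, which gives the alkene `[CH2:6]=[C:4](C)c1ccccc1Cl`: C4 now bears the methyl group and the chlorinated benzene ring and is a stereocentre no longer, and C6 is a terminal methylene. O3-C5 rises to a double bond, which gives `O=[C:5]=[O:3]`, where C5 bears two doubly bonded oxygens, its carbonyl oxygen and O3. No hydrogen moves, and the methyl group, the benzene ring and its chlorine take no part in the bond changes as drawn.

Both barriers count from the reactant at its lowest located minimum, at B3LYP-D3(BJ)/def2-SVP in the gas phase, with geometries and harmonic frequencies of that level; in this class one molecule passes through the saddle point. Zero-point energy is what a molecule's vibrations keep at absolute zero; a barrier takes in its change from starting point to saddle point. This reaction's barrier: 35.5 kcal/mol in electronic energy, 32.9 kcal/mol with zero-point energy; the correction is -2.6 kcal/mol. 170 reactions counted for the class: a median correction of -2.4 kcal/mol, four in five between -2.8 kcal/mol and -2.0 kcal/mol. A margin of 0.4 kcal/mol around the electronic barrier less 2.4 kcal/mol took in at least four in five of these reactions: keep it for a further reaction. What the median correction gives here, 33.1 kcal/mol, misses the computed 32.9 kcal/mol by 0.2 kcal/mol: inside the margin.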